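Four bonds are at stake in `C[C@@:1]1(c2ccncc2)[CH:7]=[CH:4][O:3]1>>C/[C:1](c1ccncc1)=[CH:7]/[CH:4]=[O:3]`: O3-C1, O3-C4, C7-C1 and C4-C7. What do you see on the left? You see a four-membered ring holding one oxygen and three carbons. Walk round it with me. C1 carries a single bond to O3 and a single bond to C7. C7 is joined to C4 by a double bond, and C4 is bonded to O3 by a single bond. C1 also carries a methyl group and a pyridine ring, attached through the ring carbon opposite the pyridine nitrogen. C7 and C4 carry one hydrogen each.

What has to happen to reach the right-hand side? O3-C1 breaks, and it is the one bond that breaks. O3-C4 rises to a double bond. C7-C1 rises to a double bond. C4-C7 drops to a single bond. Does anything form between atoms that were apart? No: every other change lies between neighbours that are bonded in the reactant. Count the hydrogens and you find each one where it started, so no hydrogen moves. The methyl group and the pyridine ring stay attached to C1, and none of their bonds is on our list.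

What do you get, then? You get an open chain running O3, C4, C7, C1, with a double bond at each end and a single bond in the middle. O3 and C4 now make an aldehyde group. Now look at C1. In the reactant it is a stereocentre with four different groups on it; in the product it has three neighbours and is a stereocentre no longer. The drawing of the product also fixes the geometry of the new double bond: the methyl group and C4 stand on opposite sides of C7-C1. The pyridine ring stands on the same side as C4. How high is the pass between these two structures?

Energies are electronic, at B3LYP-D3(BJ)/def2-SVP; the barrier is counted from the minimum at the reactant end of the path; each number in a solvent rests on single points at the gas-phase geometries and is set against the gas phase; 0.5 kcal/mol or less counts as about the same. The calculation gives this step a barrier of 22.7 kcal/mol in the gas phase. In acetonitrile the conductor-like model lowers the barrier by 1.8 kcal/mol and SMD lowers it by 1.5 kcal/mol. In toluene the conductor-like model lowers the barrier by 1.0 kcal/mol and SMD lowers it by 0.8 kcal/mol. Of the two solvents in the conductor-like model, acetonitrile gives the lower barrier, by 0.8 kcal/mol. By charge is meant the IAO charge. The labelled atoms are C1, C7, C4 and O3, the ring atoms as drawn in the reactant, and the bonds that change at them are O3-C1, O3-C4, C7-C1 and C4-C7. The labelled atoms bear 0.22 e more charge, whatever its sign, at the transition state than at the reactant end of the path. Of every 100 steps computed alike whose labelled atoms bear over 0.10 e more charge, signs aside, at the transition state, acetonitrile in the conductor-like model lowers the barrier in 64, leaves it about the same in 20 and raises it in 16: this step is one of the 64 with the lower barrier; in SMD acetonitrile lowers this step's barrier.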